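Here is the reaction on the board for you to read: `CS[C:11]1=[C:7](C)[C@H:4]2[O:2][C:10](=O)[C@:5]1(Cl)[CH:1]=[CH:3]2>>O=[C:10]=[O:2].CS[c:11]1[c:5](Cl)[cH:1][cH:3][cH:4][c:7]1C`. The step drawn here, read from left to right, is a retro-Diels-Alder loss of carbon dioxide from the bicyclic adduct of a 2-pyrone and an alkyne.

What do the reacting atoms carry? C5 bears a chlorine and C4 a hydrogen, and these two carbons are the bridgeheads of the molecule on the left. Next to C5 stands C11 with its methylthio group, next to C4 stands C7 with its methyl group, and C11 and C7 share a double bond. C1 and C3, each with one hydrogen, share the other double bond of the six-membered carbon ring. Between the bridgeheads runs a bridge of two atoms: C10, which carries a carbonyl oxygen, and the ring oxygen O2. What do you find on the right? Two molecules: carbon dioxide, built from C10, O2 and that carbonyl oxygen, and a benzene ring with chlorine, methylthio and methyl on three neighbouring carbons. Which bonds are gone? Two break: C5-C10 and C4-O2. Which are new? Look for a link between atoms that were apart and you find none. O2-C10 rises to a double bond. C5-C1, C5-C11, C3-C4 and C4-C7 gain double-bond character, and C1-C3 and C11-C7 become bonds of the benzene ring.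

The two levels differ in how the energy is computed, not in the structures: the geometries are those of B3LYP-D3(BJ)/def2-SVP; a reaction energy is the difference between the separate, relaxed molecules of the two sides; the energies are electronic, in the gas phase. From B3LYP-D3(BJ)/def2-SVP to B3LYP-D3(BJ)/def2-TZVP this step's reaction energy goes from -47.8 kcal/mol to -53.4 kcal/mol: a shift of -5.6 kcal/mol. In this class, with 367 steps counted, the median shift is -5.2 kcal/mol, with eight of ten between -6.1 kcal/mol and -4.8 kcal/mol; this step, one of those counted, lies inside that span. With a further step of this class in hand, the estimate of the reaction energy at B3LYP-D3(BJ)/def2-TZVP is the value at B3LYP-D3(BJ)/def2-SVP less 5.2 kcal/mol, usually to within 0.9 kcal/mol, that span's farthest reach from its median; it is the shift's spread that the margin measures: how near either level comes to the true value is another matter. This step by the rule: -47.8 kcal/mol less 5.2 kcal/mol comes to -53.0 kcal/mol; the value computed at B3LYP-D3(BJ)/def2-TZVP is -53.4 kcal/mol; the two values lie 0.4 kcal/mol apart, inside the margin.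

How often such an estimate holds was counted on some computed cases of the class; for further cases it may hold less often.

This step's reaction energy is better taken from ωB97M-V/def2-TZVP, which on the same geometries gives -44.4 kcal/mol.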